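`CC(C)[S@:8](=[O:7])[S:6][CH2:4]c1ccccc1Cl`

Start at S8. This sulfur carries an isopropyl group, a doubly bonded oxygen, O7, and a second sulfur, S6. S6 is singly bonded to S8 on one side and to C4 on the other. C4 is a methylene carbon: it bears a phenyl ring with a chlorine on the ring position next to the point of attachment, and two hydrogens, one of which is named H4. Read along the chain, O7, S8, S6, C4 and H4 make five atoms in a row, with H4 at one end and O7 at the other.

The step as drawn is `CC(C)[S@:8](=[O:7])[S:6][CH2:4]c1ccccc1Cl>>CC(C)[S:8][OH:7].Clc1ccccc1[CH:4]=[S:6]`. The step drawn here, read from left to right, is a syn elimination of a thiosulfinate over five centres, giving a thiocarbonyl compound and a sulfenic acid. On the right-hand side O7 carries the former H4, S8 keeps the isopropyl group, and S6 stands doubly bonded to C4. Three bonds are at stake in the drawing: H4-O7 forms, H4-C4 breaks and S6-S8 breaks. Alongside them, C4-S6 rises to a double bond and S8-O7 drops to a single bond.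

Three things stay open in the drawing: where the transition state lies, how high it stands, and how the changing bonds keep pace with one another. For the path that answers them, unless something else is named, an energy here is an electronic energy at B3LYP-D3(BJ)/def2-SVP in the gas phase and a barrier is counted from the minimum at the reactant end of the path. Bond orders are Wiberg bond orders in the IAO basis and charges are IAO charges. The path runs in one stage.

Look at H4, with its distances to C4 and O7, and at S6-S8: at 2% of the stretch of the path in which the bonds change, the electronic energy at B3LYP-D3(BJ)/def2-SVP in the gas phase is 3.3 kcal/mol above the minimum at the reactant end of the path, with H4-O7 at 2.01 Å (bond order 0.05), H4-C4 at 1.11 Å (0.88), S6-S8 at 2.29 Å (0.70).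

Where along the path does the transition state lie? The transition state is reached at 51% of the stretch of the path in which the bonds change.

How high does it stand? The calculation gives a 15.2 kcal/mol barrier at B3LYP-D3(BJ)/def2-SVP in the gas phase, in electronic energy, above the minimum at the reactant end of the path. Beside it stands a 26.1 kcal/mol barrier at ωB97M-V/def2-TZVP//B3LYP-D3(BJ)/def2-SVP in the gas phase, in electronic energy, above the minimum at the reactant end of the path.

How do H4-C4 and H4-O7 stand against each other at the transition state? At the transition state, H4-C4 and H4-O7 are about equally far along.

And along the whole path, do these two bonds move one after the other or in unison? Along the path H4-C4 and H4-O7 change together.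

Where does each of the three bonds reach the midpoint of its change? H4-C4 reaches half of its change at 50% of the stretch of the path in which the bonds change, H4-O7 reaches half of its change at 51% of that stretch and S6-S8 reaches half of its change at 52% of that stretch.

Look again at H4-O7, H4-C4 and S6-S8: at 77% of the stretch of the path in which the bonds change, the electronic energy at B3LYP-D3(BJ)/def2-SVP in the gas phase is 9.2 kcal/mol above the minimum at the reactant end of the path, with H4-O7 at 1.01 Å (bond order 0.75), H4-C4 at 1.80 Å (0.11), S6-S8 at 2.67 Å (0.25). The point at 77% of that stretch is not the path's end: its energy stands 3.1 kcal/mol above the minimum at the product end of the path. The step carries a reaction energy of 6.1 kcal/mol at B3LYP-D3(BJ)/def2-SVP in the gas phase, in electronic energy, between the minima at the two ends of the path. Oxidised sulfur needs a larger basis than def2-SVP. With the geometries unchanged, a better level, ωB97M-V/def2-TZVP, gives this step a reaction energy of +17.5 kcal/mol.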